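`FC(F)(F)c1cccc(-[c:4]2[n:9][n:1][cH:8][n:6][n:5]2)c1.[CH:7]#[CH:11]`

The labels C4-C7 and C8-C11 mark the bonds at issue in `FC(F)(F)c1cccc(-[c:4]2[n:9][n:1][cH:8][n:6][n:5]2)c1.[CH:7]#[CH:11]>>FC(F)(F)c1cccc([C@@:4]23[N:9]=[N:1][C@@H:8]([N:6]=[N:5]2)[CH:11]=[CH:7]3)c1`. As drawn, from left to right, this step is a Diels-Alder reaction of an azine with an alkyne. The azine is a six-membered ring of four nitrogen atoms and two carbon atoms. C4 and C8 stand opposite each other in that ring, joined through N9 and N1 on one path and through N5 and N6 on the other. C4 carries a phenyl ring, and C8 carries a hydrogen. The phenyl ring bears a trifluoromethyl group meta to its link to C4. The alkyne is acetylene, whose carbons C7 and C11 share a triple bond and carry one hydrogen each. On the product side, C4-C7 and C8-C11 are the new bonds. No bond is severed outright, and the changes among the remaining bonds are changes of order. C7-C11 drops to a double bond. C4-N5, C4-N9, N6-C8 and N1-C8 each drop to a single bond, while N5-N6 and N9-N1 each rise to a double bond. The product is bicyclic, with three two-atom bridges between two bridgehead carbons. Bridgehead C4 has the phenyl ring, N5, N9 and C7 as its four neighbours. Bridgehead C8 has its hydrogen, N1, N6 and C11 as its four neighbours. All energies are electronic energies in the gas phase; by reaction energy is meant the difference between the separate, relaxed molecules of the two sides; both levels are run on one set of geometries, from B3LYP-D3(BJ)/def2-SVP. For this step the calculation gives a reaction energy of -37.5 kcal/mol at B3LYP-D3(BJ)/def2-SVP and of -34.1 kcal/mol at B3LYP-D3(BJ)/def2-TZVP, a shift of +3.4 kcal/mol. Among the 182 steps counted for this class, the median shift is +5.2 kcal/mol, with eight of ten between +4.1 kcal/mol and +6.1 kcal/mol; this step, not one of those counted, lies under that span. For a further step in this class, the reaction energy at B3LYP-D3(BJ)/def2-TZVP is estimated as the one at B3LYP-D3(BJ)/def2-SVP plus 5.2 kcal/mol, usually to within 1.1 kcal/mol (how far that span reaches from its median); the margin is on the shift between the two levels alone, not on how accurate either level is. For this step the rule yields -37.5 kcal/mol plus 5.2 kcal/mol, that is -32.3 kcal/mol; the calculation at B3LYP-D3(BJ)/def2-TZVP has -34.1 kcal/mol, a gap of 1.8 kcal/mol, outside the margin; without the median shift the two values lie 3.4 kcal/mol apart.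

How often such an estimate holds was counted on some computed cases of the class; for further cases it may hold less often.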